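As drawn, `CC(=O)[C:1]#[N+:2][O-:3]` carries an acetyl group on C1, the carbon end of a three-atom unit that runs through N2 to the negatively charged O3. Its partner `O=C[CH:9]=[CH2:4]` has a formyl group on C9, while C4 is an unsubstituted methylene end. In the product `CC(=O)[C:1]1=[N:2][O:3][C@@H:9](C=O)[CH2:4]1` the bonds C1-C4 and O3-C9 are new bonds, C4-C9 drops to a single bond, C1-N2 drops to a double bond, and a five-membered ring results.

How high should the climb be? The forecaster reasoned that both partners bear carbonyl groups that pull electrons away, so that the pairing would be poorly matched. It reasoned that the acetyl group and the open methylene end would still keep the barrier within the range it thought usual for this kind of ring closure.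

What should the step release? The forecaster expected a strongly negative reaction energy, since two pi bonds would be traded for two sigma bonds. It thought the formyl group would give up its conjugation at some cost, while the acetyl group was expected to keep its own.

Before any energy, the convention: what follows is electronic energy at ωB97M-V/def2-TZVP on geometries from B3LYP-D3(BJ)/def2-SVP in the gas phase wherever nothing else is named, with each barrier counted from the separated molecules. The saddle point stands at a barrier of 11.1 kcal/mol in electronic energy above the separated molecules at ωB97M-V/def2-TZVP//B3LYP-D3(BJ)/def2-SVP in the gas phase. The blind forecast of 13.0 kcal/mol for the barrier in electronic energy above the separated molecules at ωB97M-V/def2-TZVP//B3LYP-D3(BJ)/def2-SVP in the gas phase was 1.9 kcal/mol too high, which counts as a hit.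

On the energy of the whole step, the blind forecast of -43.0 kcal/mol for the reaction energy in electronic energy between the separate, relaxed molecules of the two sides at ωB97M-V/def2-TZVP//B3LYP-D3(BJ)/def2-SVP in the gas phase was 8.0 kcal/mol too high.

What does the kind of energy do to the barrier? For the vibrational ground level, going from electronic energy to electronic energy with zero-point energy at B3LYP-D3(BJ)/def2-SVP in the gas phase raises the barrier, counted from the separated molecules, by 1.2 kcal/mol. One rung further, going from electronic energy to enthalpy at B3LYP-D3(BJ)/def2-SVP in the gas phase moves the barrier, counted from the separated molecules, by 0.6 kcal/mol, which counts as about the same. With the harmonic entropy included, the calculation finds a barrier of 24.9 kcal/mol in free energy (harmonic, 1 atm) above the separated molecules at ωB97M-V/def2-TZVP//B3LYP-D3(BJ)/def2-SVP in the gas phase.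

How are soft vibrations handled? In the treatment after Grimme each vibration's entropy lies between that of a harmonic oscillator and that of a free rotor, closer to the rotor the softer the vibration, while zero-point energy and enthalpy stay harmonic. That treatment yields a barrier of 25.4 kcal/mol in free energy (low modes after Grimme, 1 atm) above the separated molecules at ωB97M-V/def2-TZVP//B3LYP-D3(BJ)/def2-SVP in the gas phase. At the other standard state the same treatment comes to a barrier of 23.5 kcal/mol in free energy (low modes after Grimme, 1 M) above the separated molecules at ωB97M-V/def2-TZVP//B3LYP-D3(BJ)/def2-SVP in the gas phase.

From where is the count taken? The two molecules can also meet in a complex, and from there the saddle point has a barrier of 15.8 kcal/mol in electronic energy above the complex of the two partners at ωB97M-V/def2-TZVP//B3LYP-D3(BJ)/def2-SVP in the gas phase.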